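The tert-butoxy member is drawn as `[CH2:4]=[N+:6]=[N-:9].CC(C)(C)O[CH:5]=[C:3](C)C>>CC(C)(C)O[C@H:5]1[N:9]=[N:6][CH2:4][C:3]1(C)C`, and diazomethane, `[CH2:4]=[N+:6]=[N-:9]`, is the same partner in both members. In the alkene `C[C:3](C)=[CH:5]OC(C)(C)C`, C3 carries two methyl groups, while C5 carries one hydrogen and the tert-butoxy group, attached through its oxygen. In the alkene `C[C:3](C)=[CH:5]C1CCCC1`, C3 again carries two methyl groups and C5 again carries one hydrogen, but the group on C5 is a cyclopentyl ring, attached through one of its carbons. That group is the one change, and it stands directly on a reacting atom: C5 is the carbon that receives N9, while C3 receives C4. Two bonds form, C4-C3 and N9-C5, and the reacting atoms make a ring of five atoms at the transition state.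

The forecaster reasoned that diazomethane would act through its high-lying filled orbital and donate into the empty orbital of the alkene. It reasoned that two methyl groups on C3 would make both alkenes sluggish partners. The forecaster judged that a cyclopentyl group would be a mild alkyl donor and otherwise electronically neutral. It thought that a tert-butoxy group would push oxygen lone-pair density into the double bond, and that this would raise the empty orbital and widen the orbital gap. The forecaster concluded that the cyclopentyl member would have the lower barrier, and it guessed how wide the difference would be.

What follows is electronic energy at ωB97M-V/def2-TZVP on geometries from B3LYP-D3(BJ)/def2-SVP in the gas phase, with each barrier counted from the separated molecules, wherever nothing else is named. The blind forecast that the cyclopentyl member would have the lower barrier holds: the barrier in electronic energy above the separated molecules at ωB97M-V/def2-TZVP//B3LYP-D3(BJ)/def2-SVP in the gas phase for the tert-butoxy member, 21.6 kcal/mol, is higher than that for the cyclopentyl member, 20.4 kcal/mol. As to the size of the difference, the blind forecast of 3.0 kcal/mol for the gap by which the cyclopentyl member would lie below the other, both barriers taken in electronic energy above the separated molecules at ωB97M-V/def2-TZVP//B3LYP-D3(BJ)/def2-SVP in the gas phase, came out 1.8 kcal/mol too large, which counts as a hit. Set member against member, the barrier in electronic energy above the separated molecules at ωB97M-V/def2-TZVP//B3LYP-D3(BJ)/def2-SVP in the gas phase of the cyclopentyl member lies 1.2 kcal/mol below that of the tert-butoxy member.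

Now the two transition states, where C4-C3 and N9-C5 are forming. Bond orders are Wiberg bond orders in the IAO basis and charges are IAO charges, at B3LYP-D3(BJ)/def2-SVP. The transition state is early in both members. For the two forming bonds, the two members are about the same in the mean share of their change in bond order that the two forming bonds have made, the charge on C4 and the synchronicity, all at the transition state.

The varied group stands on C5. The next place to look is the charge on that carbon. There, the charge on C5 at the transition state of the cyclopentyl member, -0.17 e, is more negative than that at the transition state of the tert-butoxy member, 0.02 e. C3 is the other alkene carbon, and on it the charge on C3 at the transition state of the tert-butoxy member, -0.01 e, is more negative than that at the transition state of the cyclopentyl member, 0.02 e. N9 is the diazomethane atom bonding to C5, and the charge on N9 at the transition state of the tert-butoxy member, -0.15 e, is more negative than that at the transition state of the cyclopentyl member, -0.11 e.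

The drawn products are `CC(C)(C)O[C@H:5]1[N:9]=[N:6][CH2:4][C:3]1(C)C` and `C[C:3]1(C)[CH2:4][N:6]=[N:9][C@@H:5]1C1CCCC1`, each with a five-membered ring holding C3, C4, N6, N9 and C5. The reaction energy in electronic energy between the separate, relaxed molecules of the two sides at ωB97M-V/def2-TZVP//B3LYP-D3(BJ)/def2-SVP in the gas phase for the tert-butoxy member, -38.1 kcal/mol, and that for the cyclopentyl member, -38.4 kcal/mol, are about the same.

The geometries come with barriers of their own. One is a 17.5 kcal/mol barrier in electronic energy above the separated molecules at B3LYP-D3(BJ)/def2-SVP in the gas phase for the tert-butoxy member. Beside it stands a 16.5 kcal/mol barrier in electronic energy above the separated molecules at B3LYP-D3(BJ)/def2-SVP in the gas phase for the cyclopentyl member.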